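`C/[N+:7]([CH2-:3])=[CH:9]/C.C[C:2]#[C:6]C(F)(F)F`

The question is which quantity goes along with the barrier when the group on C6 is varied in the reaction `C/[N+:7]([CH2-:3])=[CH:9]/C.C[C:2]#[C:6]C(F)(F)F>>C[N:7]1[CH2:3][C:2](C)=[C:6](C(F)(F)F)[C@@H:9]1C`.

Two bonds have to be made, C9-C6 and C3-C2, and none breaks as drawn: C9-N7 drops to a single bond and C6-C2 drops to a double bond. One partner stands unchanged in every member, `C/[N+:7]([CH2-:3])=[CH:9]/C`. Its methylene end C3 carries the formal negative charge, N7 carries the formal positive charge and a methyl group, and C9, double-bonded to N7, carries a methyl group and one hydrogen. The other partner brings the triple bond between C2 and C6. C3 becomes bonded to C2 and C9 to C6, and the formal charges are gone in the product `C[C:2]1=[C:6](C(F)(F)F)[C@H:9](C)[N:7](C)[CH2:3]1`, where a ring of five atoms holds N7, C3, C2, C6 and C9, with a double bond between C2 and C6. In all four members the reacting atoms form this ring of five atoms at the transition state.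

C2 bears a methyl group in every member. What differs stands on C6, directly on one end of the new bond C9-C6 and directly on the triple bond. The four partners, in turn, are `C[C:2]#[C:6]C(F)(F)F` for the trifluoromethyl member, `C[C:2]#[C:6]OC` for the methoxy member, `C[C:2]#[C:6]CO` for the hydroxymethyl member and `C[C:2]#[C:6]SC` for the methylthio member. As drawn, they fall into two groups by the atom bonded to C6. In the trifluoromethyl and hydroxymethyl members it is a carbon, with three fluorines on the one and a hydroxyl group and two hydrogens on the other. In the methoxy and methylthio members it is an atom with two bonds, oxygen in the one and sulfur in the other, and that atom carries a methyl group.

Three things are open. How high is each barrier? How far have the two new bonds come at the transition state? Which quantity goes along with the barrier?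

The barriers come next. Unless something else is named, an energy here is an electronic energy at ωB97M-V/def2-TZVP on geometries from B3LYP-D3(BJ)/def2-SVP in the gas phase and a barrier is counted from the separated molecules. In the calculation, in rising order of the barrier in electronic energy above the separated molecules at ωB97M-V/def2-TZVP//B3LYP-D3(BJ)/def2-SVP in the gas phase: the trifluoromethyl member, -3.4 kcal/mol; the methylthio member, -0.4 kcal/mol; the hydroxymethyl member, 1.9 kcal/mol; the methoxy member, 3.1 kcal/mol.

Now the reaction energies. For the whole reaction, in rising order of the reaction energy in electronic energy between the separate, relaxed molecules of the two sides at ωB97M-V/def2-TZVP//B3LYP-D3(BJ)/def2-SVP in the gas phase: the methoxy member, -92.0 kcal/mol; the trifluoromethyl member, -89.5 kcal/mol; the methylthio member, -85.4 kcal/mol, and the hydroxymethyl member, -85.1 kcal/mol, about the same. Does the reaction energy go along with the barrier here?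

Among the four members, in three of the five pairs that differ in both, the lower barrier in electronic energy above the separated molecules at ωB97M-V/def2-TZVP//B3LYP-D3(BJ)/def2-SVP in the gas phase goes with the higher reaction energy between the separate, relaxed molecules of the two sides, in the other two with the lower: the two do not go one way together; in one further pair the barrier differs though the reaction energy does not.

The next thing to ask about is the pair of new bonds. The bond orders are of Wiberg's kind, in the IAO basis, at B3LYP-D3(BJ)/def2-SVP. How far along is the reaction at the saddle point? Computed, the transition state is early in all four members. On average the two forming bonds stand at 16% of their change in bond order at the transition state of the trifluoromethyl member, and on average the two forming bonds stand at 21% of their change in bond order at the transition state of the hydroxymethyl member.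

Which of the two new bonds has come further? C3-C2 and C9-C6 are about equally far along at the transition state of the trifluoromethyl member, and at the transition state of the hydroxymethyl member, C3-C2 and C9-C6 are about equally far along. Turning to the methylthio member, C9-C6 stands at 16% of its change in bond order at the transition state of the methylthio member, and C3-C2 stands at 22% of its change in bond order. Turning to the methoxy member, C9-C6 stands at 21% of its change in bond order at the transition state of the methoxy member, and C3-C2 stands at 17% of its change in bond order.

How evenly do the two bonds change? The calculation assigns a synchronicity of 0.94 at the transition state of the trifluoromethyl member and a synchronicity of 0.95 at the transition state of the hydroxymethyl member. Beside these stand a synchronicity of 0.86 at the transition state of the methylthio member and a synchronicity of 0.89 at the transition state of the methoxy member.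

Now the length of the new bond C3-C2. In rising order of the length of C3-C2 at the transition state: the methylthio member, 2.43 Å, and the hydroxymethyl member, 2.45 Å, about the same; the trifluoromethyl member, 2.58 Å; the methoxy member, 2.71 Å. Does the C3-C2 distance go along with the barrier?

Among the four members, in three of the five pairs that differ in both, the lower barrier in electronic energy above the separated molecules at ωB97M-V/def2-TZVP//B3LYP-D3(BJ)/def2-SVP in the gas phase goes with the shorter C3-C2 distance at the transition state, in the other two with the longer: the two do not go one way together; in one further pair the barrier differs though that distance does not.

The other new bond is C9-C6. The optimised structures have C9-C6 measuring 2.54 Å at the transition state of the trifluoromethyl member and C9-C6 measuring 2.57 Å at the transition state of the methylthio member. Beside them stand C9-C6 measuring 2.49 Å at the transition state of the hydroxymethyl member and C9-C6 measuring 2.37 Å at the transition state of the methoxy member. Does the C9-C6 distance go along with the barrier?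

Among the four members, in every pair that differs in both, the lower barrier in electronic energy above the separated molecules at ωB97M-V/def2-TZVP//B3LYP-D3(BJ)/def2-SVP in the gas phase goes with the longer C9-C6 distance at the transition state; in one further pair the barrier differs though that distance does not.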